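The bonds to make and to break, atom label by atom label, stand in this drawing: `CC[C:9]#[N+:2][CH2-:8].C1CC1[N:3]=[CH2:6]>>CC[C:9]1=[N:2][CH2:8][N:3](C2CC2)[CH2:6]1`. As drawn, from left to right, this step is a 1,3-dipolar cycloaddition of a nitrile ylide to an imine. C9-C6 and C8-N3 are the two new bonds on the product side. No bond breaks outright. C6-N3 drops to a single bond, and the triple bond at C9 is drawn double in the product. On the left, the nitrile ylide is a chain of C9, N2 and C8. C9 carries an ethyl group and no hydrogen, N2 bears the formal positive charge, and C8 is a methylene end with the formal negative charge. The imine is a methylene end, C6, double-bonded to N3, and N3 carries a cyclopropyl group. On the right stands one neutral molecule with a five-membered ring, running C9, N2, C8, N3, C6 and back to C9. The new C9-C6 bond links the ethyl-bearing carbon to the imine's methylene carbon, and the new C8-N3 bond links the ylide's methylene carbon to the imine nitrogen. In the product N3 has three carbon neighbours: C8, C6 and a carbon of the cyclopropyl group. C9 has the ethyl group, C6 and N2 around it, and N2 has C9 and C8 as its neighbours. All energies are electronic energies in the gas phase; the geometries come from B3LYP-D3(BJ)/def2-SVP and stay the same at both levels; each reaction energy is taken between the separate, relaxed molecules of the two sides. At M06-2X/def2-TZVP this step's reaction energy is -66.6 kcal/mol; at ωB97M-V/def2-TZVP it is -69.8 kcal/mol, a shift of -3.2 kcal/mol. Within the class, over 45 counted steps, the shift has a median of -2.6 kcal/mol, eight of ten from -3.1 kcal/mol to -2.2 kcal/mol; this step is among those counted and lies under that span. On a further step of the class, the class's rule gives that step's reaction energy at ωB97M-V/def2-TZVP as the one at M06-2X/def2-TZVP less 2.6 kcal/mol, with a margin of 0.5 kcal/mol, as far as that span reaches from the median; what the margin covers is the shift's spread among the counted steps, not the error of either level. On this step: -66.6 kcal/mol less 2.6 kcal/mol gives -69.2 kcal/mol, against -69.8 kcal/mol at ωB97M-V/def2-TZVP, a gap of 0.6 kcal/mol, outside the margin.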